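`COc1cccc(/[CH:2]=[CH:6]/[CH2:1][SiH2:9]C)c1`

Si9-C2 has to form and Si9-C1 has to break. Those are the two bonds I track, and I write the step out to read them off: `COc1cccc(/[CH:2]=[CH:6]/[CH2:1][SiH2:9]C)c1>>COc1cccc([C@H:2]([CH:6]=[CH2:1])[SiH2:9]C)c1`. The step drawn here, read from left to right, is a 1,3-silyl shift of an allylsilane.

I take the left side. Silicon sits on C1, the methylene end of a three-carbon chain. The chain runs C1, C6, C2. C2 carries the aryl ring, and the double bond lies between C6 and C2. Now the right side. Silicon sits on C2, which also keeps the ring, and C1 is a methylene end with a double bond to C6. So silicon moves from one end of the chain to the other, and C6 carries no silicon in either drawn structure. The double bond has to shift too. C6-C2 drops to a single bond. C1-C6 rises to a double bond. Silicon keeps its methyl group and its two hydrogens. The aryl ring and its methoxy group are the same on both sides.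

I put my conventions in place now. For the bonds, bond orders are Wiberg bond orders in the IAO basis. For the heights, energies are given in electronic energy at B3LYP-D3(BJ)/def2-SVP in the gas phase, unless something else is named, and a barrier is counted from the minimum at the reactant end of the path.

I start at the reactant end and walk forward. Do Si9-C1 and Si9-C2 change together or one after the other? Along the path Si9-C1 changes before Si9-C2. The path has a single stage.

Si9, C1 and C2 are the atoms I watch on the climb. At 27% of the stretch of the path in which the bonds change the electronic energy at B3LYP-D3(BJ)/def2-SVP in the gas phase is 36.8 kcal/mol above the minimum at the reactant end of the path, with Si9-C2 at 2.60 Å (bond order 0.07), Si9-C1 at 2.09 Å (0.59).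

Where does the transition state lie? The transition state lies at 54% of the stretch of the path in which the bonds change.

And how high does it stand? The climb comes out as a 46.8 kcal/mol barrier in electronic energy above the minimum at the reactant end of the path at B3LYP-D3(BJ)/def2-SVP in the gas phase. Beside it I set a 46.0 kcal/mol barrier in electronic energy above the minimum at the reactant end of the path at ωB97M-V/def2-TZVP//B3LYP-D3(BJ)/def2-SVP in the gas phase.

Which of the two silicon bonds has come further at that point? Si9-C1 is further along than Si9-C2 at the transition state.

And how far have the bond changes come on average? Judged by how far the bond changes have come at the transition state, 53% on average (under 40% early, over 60% late), the transition state is central; the per cent of the stretch says where it lies on the way, which is another measure.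

I go to the top of the path and read Si9-C2 and Si9-C1 again. At 54% of the stretch of the path in which the bonds change the electronic energy at B3LYP-D3(BJ)/def2-SVP in the gas phase is 46.8 kcal/mol above the minimum at the reactant end of the path, with Si9-C2 at 2.36 Å (bond order 0.24), Si9-C1 at 2.43 Å (0.21).

At 54% of that stretch the path is not yet at its end: the energy there lies 41.6 kcal/mol above the minimum at the product end of the path. Last comes a reaction energy in electronic energy between the minima at the two ends of the path at B3LYP-D3(BJ)/def2-SVP in the gas phase that comes to 5.2 kcal/mol.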